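`C[C-:4](C)[NH+:9]=[CH2:8].N[C@H:6]1N[CH2:2]1>>C[C:4]1(C)[NH:9][CH2:8][CH2:2]N[CH:6]1N` is the first reaction and `C=[C:13]=[N:7]/[N:12]=[C:3](/C)O>>C=[C:13]1[N:7]=[N:12][C:3]1(C)O` is the second reaction. Which of the two has the higher barrier, the ring expansion of an aminoaziridine by an azomethine ylide or the closure of a single open chain to a four-membered ring, both in electronic energy and in free energy, and how wide is the gap between them in each?

Structures, for my own later use. Two molecules go in on the left of the first reaction. One is `C[C-:4](C)[NH+:9]=[CH2:8]`, an azomethine ylide drawn with its charges separated. C8 is a terminal methylene carbon, double-bonded to N9. N9 carries one hydrogen and the formal positive charge. C4 is the other neighbour of N9, carries two methyl groups and holds the formal negative charge. C4, N9 and C8 are the whole backbone of this molecule, and its net charge is zero. The partner is `N[C@H:6]1N[CH2:2]1`. It is a three-membered ring of two carbons and one nitrogen. The ring carbons are C6 and C2. C6 bears an amino group and one hydrogen, C2 is a plain methylene, and the ring nitrogen, which has no label, carries one hydrogen and is bonded to both carbons.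

What changes there: C4-C6 forms and C8-C2 forms, each a new carbon-carbon bond from one end of the ylide to one carbon of the small ring. C6-C2 breaks; it is the carbon-carbon bond of the small ring. C8-N9 drops to a single bond. Two bonds form and one breaks. The two carbon-nitrogen bonds of the small ring stay, and the unlabelled nitrogen still links C6 and C2 in the product. The reacting atoms C4, N9, C8, C2 and C6 form a ring of five atoms at the saddle point. The product `C[C:4]1(C)[NH:9][CH2:8][CH2:2]N[CH:6]1N` is a six-membered ring with two nitrogens in it. Going round: C4, N9, C8, C2, the unlabelled nitrogen, C6, back to C4. C4 keeps its two methyl groups and C6 keeps its amino group. Every bond of the product is drawn single, and the formal charges are gone.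

One molecule goes in on the left of the second reaction, `C=[C:13]=[N:7]/[N:12]=[C:3](/C)O`. It is an open chain with no formal charge anywhere. A terminal methylene is double-bonded to C13, C13 is double-bonded to N7, N7 is single-bonded to N12, and N12 is double-bonded to C3. C3 closes off the chain and bears a methyl group and a hydroxyl group. What changes: C3-C13 forms, tying the two carbons into a ring with the two nitrogens. C3-N12 drops to a single bond, N12-N7 rises to a double bond, and N7-C13 drops to a single bond. One bond forms and none breaks. The reacting atoms C13, N7, N12 and C3 form a ring of four atoms at the saddle point. The product `C=[C:13]1[N:7]=[N:12][C:3]1(C)O` is a four-membered ring of two carbons and two nitrogens. The nitrogens are now double-bonded to each other, the methylene stays double-bonded to C13 outside the ring, and C3 keeps its methyl and hydroxyl groups.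

Alike, read off the drawings: both reactions end in one ring that was not there at the start, both new rings hold two nitrogens, and every bond that forms joins carbon to carbon. Unalike: the first reaction opens a ring that was already there and builds a six-membered one from its atoms and the ylide's, while the second starts from a chain. The first reaction starts with formal charges and ends with none; the second has none on either side. The first product has single bonds throughout; the second product keeps two double bonds. Oxygen appears only in the second reaction. Counting what goes in, and checking the changing bonds for hydrogen: two molecules go into the first reaction, one into the second reaction; in neither is a hydrogen among the atoms whose bonds form or break.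

The first reaction's barriers are counted from the separated molecules, the second's from the minimum at the reactant end of the path; all stand at ωB97M-V/def2-TZVP on geometries from B3LYP-D3(BJ)/def2-SVP in the gas phase. Temperature 298.15 K; zero-point and thermal terms from a frequency calculation at B3LYP-D3(BJ)/def2-SVP. The first reaction's barrier in kcal/mol: electronic energy 47.4; with zero-point energy 47.5; enthalpy 47.0; free energy (harmonic, 1 atm) 60.3; free energy (low modes after Grimme, 1 M) 58.5. The barrier of the second reaction, kind by kind, in kcal/mol: 62.4 (electronic energy), 60.8 (with zero-point energy), 60.7 (enthalpy), 60.9 (free energy, harmonic, 1 atm), 61.0 (free energy, low modes after Grimme, 1 M). From 1 atm to 1 M: the first reaction's free-energy barrier, in which two molecules become one saddle point, falls by 1.9 kcal/mol at 298.15 K (RT ln 24.46); the second reaction's, in which one species goes in, stays as it is. The low modes' treatment after Grimme moves the first reaction's barrier by about +0.1 and the second's by about 0.0 kcal/mol in the last step, apart from the standard state.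

For the ylide with the aziridine against the lone chain, the second reaction's barrier is the higher in both: by 15.0 kcal/mol in electronic energy and by 2.5 kcal/mol in free energy (low modes after Grimme, 1 M), a gap narrower by 12.5 kcal/mol. Computed for the two ring formations, going from enthalpy to free energy (harmonic, 1 atm) moves the first reaction's barrier by +13.3 and the second reaction's by +0.2 kcal/mol: the first reaction's step is the higher by 13.1 kcal/mol. Ylide and aziridine are two molecules at the start and one structure at the saddle point. The first reaction: translation +10.8, rotation +6.0, vibrations -3.5 kcal/mol: together the step of +13.3 kcal/mol from enthalpy to free energy (harmonic, 1 atm). The chain is one molecule at the start and still one structure at its saddle point. The second reaction's step from enthalpy to free energy (harmonic, 1 atm), +0.2 kcal/mol, by its parts: 0.0 from translation, 0.0 from rotation, +0.2 kcal/mol from vibrations. Side by side, translation and rotation, the motion of whole molecules, move the first reaction's barrier by +16.8 and the second reaction's by 0.0 kcal/mol: in the first reaction the vibrations give back a part of what the lost motion costs. As in 100 of 100 pairs of this kind, the reaction from two molecules has the higher step from enthalpy to free energy. Where two molecules must meet, the saddle point has less freedom of motion than the separate molecules; the entropy lost, times the temperature, adds to the free-energy barrier. Within each reaction taken alone, the largest single step in size is the step from enthalpy to free energy (harmonic, 1 atm) in the first reaction, +13.3 kcal/mol, and the step from electronic energy to electronic energy with zero-point energy in the second, -1.6 kcal/mol.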